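Bonds first: in `COC/[CH:6]=[CH:8]/[CH2:4][B:5]1OCCO1>>COC[C@@H:6]([CH:8]=[CH2:4])[B:5]1OCCO1`, B5-C6 forms and B5-C4 breaks. Boron starts on the methylene end, C4, and has to land on C6, the carbon that carries the methoxymethyl group. The double bond has to move as well: C8-C6 drops to a single bond and C4-C8 rises to a double bond. The ring around boron and the ether chain are drawn alike on both sides.

As drawn, from left to right, this step is a 1,3-borotropic shift of an allylboron compound.

How high is the pass between these two structures? And when a chemist says "the barrier", which number is meant? I like to know what kind of number I am reading before I plan around it.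

Unless something else is named, an energy here is an electronic energy at ωB97M-V/def2-TZVP on geometries from B3LYP-D3(BJ)/def2-SVP in the gas phase, and a barrier is counted from the reactant at its lowest located minimum. On that footing, the calculation gives a barrier of 41.8 kcal/mol in electronic energy above the reactant at its lowest located minimum at ωB97M-V/def2-TZVP//B3LYP-D3(BJ)/def2-SVP in the gas phase.

Now take the same saddle point through the kinds of energy. Zero-point energy comes in with a barrier of 40.9 kcal/mol in electronic energy with zero-point energy above the reactant at its lowest located minimum at ωB97M-V/def2-TZVP//B3LYP-D3(BJ)/def2-SVP in the gas phase. Going from electronic energy to electronic energy with zero-point energy at B3LYP-D3(BJ)/def2-SVP in the gas phase moves the barrier, counted from the reactant at its lowest located minimum, by 0.9 kcal/mol, which counts as about the same. Enthalpy comes next, with a barrier of 40.3 kcal/mol in enthalpy above the reactant at its lowest located minimum at ωB97M-V/def2-TZVP//B3LYP-D3(BJ)/def2-SVP in the gas phase. Going from electronic energy to enthalpy at B3LYP-D3(BJ)/def2-SVP in the gas phase lowers the barrier, counted from the reactant at its lowest located minimum, by 1.5 kcal/mol.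

The quantity that enters the rate of the step comes next: the reversible work of carrying the molecule up to the saddle point at fixed temperature and pressure. The harmonic treatment yields a barrier of 43.7 kcal/mol in free energy (harmonic, 1 atm) above the reactant at its lowest located minimum at ωB97M-V/def2-TZVP//B3LYP-D3(BJ)/def2-SVP in the gas phase. Going from electronic energy to free energy (harmonic, 1 atm) at B3LYP-D3(BJ)/def2-SVP in the gas phase raises the barrier, counted from the reactant at its lowest located minimum, by 1.9 kcal/mol. Handling the low modes after Grimme yields a barrier of 42.3 kcal/mol in free energy (low modes after Grimme, 1 atm) above the reactant at its lowest located minimum at ωB97M-V/def2-TZVP//B3LYP-D3(BJ)/def2-SVP in the gas phase. Going from electronic energy to free energy (low modes after Grimme, 1 atm) at B3LYP-D3(BJ)/def2-SVP in the gas phase moves the barrier, counted from the reactant at its lowest located minimum, by 0.5 kcal/mol, which counts as about the same. The standard state is the last switch on this list. With that switch thrown, the harmonic route comes to a barrier of 43.7 kcal/mol in free energy (harmonic, 1 M) above the reactant at its lowest located minimum at ωB97M-V/def2-TZVP//B3LYP-D3(BJ)/def2-SVP in the gas phase, and the Grimme route comes to a barrier of 42.3 kcal/mol in free energy (low modes after Grimme, 1 M) above the reactant at its lowest located minimum at ωB97M-V/def2-TZVP//B3LYP-D3(BJ)/def2-SVP in the gas phase.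

Next, keep the structures and change the method. With the saddle point and the minima on both sides kept as optimised at B3LYP-D3(BJ)/def2-SVP, the barrier in electronic energy above the reactant at its lowest located minimum in the gas phase comes to 41.8 kcal/mol at B3LYP-D3(BJ)/def2-SVP, 45.4 kcal/mol at B3LYP/6-31G(d), 40.3 kcal/mol at M06-2X/def2-TZVP, 42.5 kcal/mol at ωB97X-D/def2-TZVP and 41.8 kcal/mol at ωB97M-V/def2-TZVP. Each method can also be read against the one that made the geometries. Set against B3LYP-D3(BJ)/def2-SVP, B3LYP/6-31G(d)//B3LYP-D3(BJ)/def2-SVP raises the barrier, counted from the reactant at its lowest located minimum, by 3.6 kcal/mol, both in electronic energy in the gas phase. Set against B3LYP-D3(BJ)/def2-SVP, M06-2X/def2-TZVP//B3LYP-D3(BJ)/def2-SVP lowers the barrier, counted from the reactant at its lowest located minimum, by 1.5 kcal/mol, both in electronic energy in the gas phase. Set against B3LYP-D3(BJ)/def2-SVP, ωB97X-D/def2-TZVP//B3LYP-D3(BJ)/def2-SVP moves the barrier, counted from the reactant at its lowest located minimum, by 0.7 kcal/mol, which counts as about the same, both in electronic energy in the gas phase.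

Solvent comes last, as two media with two continuum models each. Going from the gas phase to a conductor-like polarizable continuum model of acetonitrile at B3LYP-D3(BJ)/def2-SVP, in electronic energy, raises the barrier, counted from the reactant at its lowest located minimum, by 1.1 kcal/mol, and going from the gas phase to the SMD (solvation model based on density) continuum model of acetonitrile at B3LYP-D3(BJ)/def2-SVP, in electronic energy, raises the barrier, counted from the reactant at its lowest located minimum, by 1.4 kcal/mol. Going from the gas phase to a conductor-like polarizable continuum model of toluene at B3LYP-D3(BJ)/def2-SVP, in electronic energy, moves the barrier, counted from the reactant at its lowest located minimum, by 0.6 kcal/mol, which counts as about the same, and going from the gas phase to the SMD (solvation model based on density) continuum model of toluene at B3LYP-D3(BJ)/def2-SVP, in electronic energy, moves the barrier, counted from the reactant at its lowest located minimum, by 0.8 kcal/mol, which counts as about the same.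

Where does the step lead? The step shows a 2.7 kcal/mol reaction energy in electronic energy between the minima at the two ends of the path at B3LYP-D3(BJ)/def2-SVP in the gas phase. It closes with a 2.5 kcal/mol reaction energy in electronic energy between the minima at the two ends of the path at ωB97M-V/def2-TZVP//B3LYP-D3(BJ)/def2-SVP in the gas phase.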